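`c1ccc([C:2]#[N+:6][S-:5])cc1.CCS[CH:1]=[CH2:7]`

Swap the cyclopropyl group on C1 for an ethylthio group: what happens to the barrier, and what differs at the transition state?

Ethylthio member as drawn: `c1ccc([C:2]#[N+:6][S-:5])cc1.CCS[CH:1]=[CH2:7]>>CCS[C@@H:1]1[S:5][N:6]=[C:2](c2ccccc2)[CH2:7]1`. Reading it off, `[S-:5][N+:6]#[C:2]c1ccccc1` adds across the carbon-carbon double bond of `[CH2:7]=[CH:1]SCC`. S5 ends up on C1, C2 ends up on C7, and a ring closes through C1, C7, C2, N6 and S5. Two bonds form, C2-C7 and S5-C1, C7-C1 drops to a single bond, and C2-N6 drops to a double bond. The cyclopropyl member is the same reaction with `C=CC1CC1` as the alkene, and nothing else is touched.

The group that varies stands on C1, an atom that gains a bond, S5-C1. C7, next door, is a methylene end in both members. Note to self, three things to settle. Does the barrier change with this swap, and in which direction? At the transition state, does S5-C1, the bond on the carbon that carries the group, look different between the members? And C2-C7, at the methylene end, one atom further from the group?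

For the energies, unless something else is named, barriers are counted from the separated molecules and given in electronic energy, in the gas phase, at ωB97M-V/def2-TZVP//B3LYP-D3(BJ)/def2-SVP. With that in place, going from the cyclopropyl member to the ethylthio member lowers the barrier in electronic energy above the separated molecules at ωB97M-V/def2-TZVP//B3LYP-D3(BJ)/def2-SVP in the gas phase by 1.5 kcal/mol, from 9.6 kcal/mol to 8.1 kcal/mol.

Now the two transition states, starting with S5-C1, the bond on the carbon that carries the group. In the calculation, S5-C1 at the transition state of the cyclopropyl member, 2.86 Å, is shorter than that bond at the transition state of the ethylthio member, 2.98 Å. The other forming bond is C2-C7, and I want both distances of each member side by side. The optimised structures show lengths of 2.20 Å for C2-C7 and 2.98 Å for S5-C1 at the transition state of the ethylthio member and lengths of 2.23 Å for C2-C7 and 2.86 Å for S5-C1 at the transition state of the cyclopropyl member.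

Next comes how far the forming bonds have come, which needs a definition: by bond order is meant the Wiberg bond order in the IAO basis, at B3LYP-D3(BJ)/def2-SVP. Here the two members are about the same in the C2-C7 distance and the mean share of their change in bond order that the two forming bonds have made, all at the transition state. On position along the path, the transition state is early in both members. How evenly do S5-C1 and C2-C7 change in each member? The synchronicity at the transition state of the ethylthio member, 0.77, is smaller than that at the transition state of the cyclopropyl member, 0.86.

Where does the step end? The reaction energy in electronic energy between the separate, relaxed molecules of the two sides at ωB97M-V/def2-TZVP//B3LYP-D3(BJ)/def2-SVP in the gas phase for the cyclopropyl member, -52.0 kcal/mol, and that for the ethylthio member, -52.4 kcal/mol, are about the same. One last pair of barriers for these notes, from the level of the geometries: the barrier in electronic energy above the separated molecules at B3LYP-D3(BJ)/def2-SVP in the gas phase for the cyclopropyl member, 4.6 kcal/mol, is higher than that for the ethylthio member, 2.0 kcal/mol.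

Does the barrier go along with the S5-C1 distance at the transition state?

In this pair the lower barrier in electronic energy above the separated molecules at ωB97M-V/def2-TZVP//B3LYP-D3(BJ)/def2-SVP in the gas phase goes with the longer S5-C1 distance at the transition state.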